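`[H]/N=C\[N:6](N)[O:7][CH:9](C)C`

Three groups sit on N6 in the step `[H]/N=C\[N:6](N)[O:7][CH:9](C)C>>[H]/N=C\[N+:6](N)([O-:7])[CH:9](C)C`: an amino group, an iminomethyl group and O7, which in turn carries the isopropyl carbon C9. A carbon-nitrogen bond forms and a carbon-oxygen bond breaks: this pattern the step shares with the other members of its class, steps that start from one molecule, all from two public data sets, all recomputed alike. The sorting looks at the changing bonds and at which of them share an atom, at nothing beyond in the molecule; the members hold up to 10 non-hydrogen atoms. The reactant `[H]/N=C\[N:6](N)[O:7][CH:9](C)C` is an open chain with no ring and no formal charge. Its iminomethyl carbon bears one hydrogen and a double bond to a nitrogen with one hydrogen of its own, and that hydrogen is drawn cis to N6 across the double bond. C9 is a secondary carbon: it holds two methyl groups and one hydrogen, and its fourth bond goes to O7. O7 is the single atom between N6 and C9, and the two changing bonds share C9. C9-O7 breaks and C9-N6 forms in the same step, which carries the isopropyl group from O7 to the neighbouring atom N6. In the product `[H]/N=C\[N+:6](N)([O-:7])[CH:9](C)C`, N6 bears four substituents, C9 being the new one, and a formal positive charge, while O7, now bonded to N6 alone, bears a formal negative charge. Barriers from the minimum at the reactant end of the path, in electronic energy, in the gas phase, on geometries optimised at B3LYP-D3(BJ)/def2-SVP. This step's barrier is 72.2 kcal/mol at B3LYP/def2-SVP and 71.1 kcal/mol at B3LYP-D3(BJ)/def2-SVP: it moves by -1.1 kcal/mol. Among the 120 steps of its class computed alike the median move is -0.8 kcal/mol; between -1.8 kcal/mol and -0.2 kcal/mol lie eight of ten: this step lies inside that span. Here the allowance outweighs the class's median move, -0.8 kcal/mol; for a next step of this class computed alike, add the class's median to its barrier at B3LYP/def2-SVP and allow 1.0 kcal/mol either way for the barrier at B3LYP-D3(BJ)/def2-SVP: it held in eight of ten or more of these steps. Taken as it is, this step's barrier at B3LYP/def2-SVP misses the one at B3LYP-D3(BJ)/def2-SVP by 1.1 kcal/mol; with the median added the sum reads 71.4 kcal/mol and misses by 0.3 kcal/mol: within the allowance. This step is one of the 120 steps counted.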